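Reading the groups off the drawn step: `CO[C:6](=[CH2:4])[O:1][CH2:7][C:8](c1cc(F)cc(F)c1)=[CH2:3]>>CO[C:6]([CH2:4][CH2:3][C:8](c1cc(F)cc(F)c1)=[CH2:7])=[O:1]`. C6 carries a methoxy group, is bonded to O1 and has a double bond to the methylene end C4. O1 links C6 to the methylene C7. C7 is bonded to C8, and C8 bears a phenyl ring with two fluorine atoms and a double bond to the methylene end C3. On the right of the arrow, C4-C3 forms and O1-C7 breaks. C6-O1 rises to a double bond, the carbonyl of a methyl ester, and C4-C6 drops to a single bond. C8-C3 drops to a single bond and C7-C8 rises to a double bond, so C8 still has its alkene, now with C7 as the methylene end.

As drawn, from left to right, this step is a Claisen-type [3,3]-sigmatropic rearrangement of an allyl vinyl or allyl aryl ether, sulfide or amine.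

At the transition state the reacting atoms form a ring of six atoms, and its shape is a chair. Open points for me: how high is this saddle point, and what happens to that height as the kind of energy changes? Where does the step end?

What follows is electronic energy at ωB97M-V/def2-TZVP on geometries from B3LYP-D3(BJ)/def2-SVP in the gas phase wherever nothing else is named, with each barrier counted from the reactant at its lowest located minimum. The starting number for this saddle point is a barrier in electronic energy above the reactant at its lowest located minimum at ωB97M-V/def2-TZVP//B3LYP-D3(BJ)/def2-SVP in the gas phase that comes to 24.2 kcal/mol. Vibrations come in next, beginning with the zero-point term, and the step then shows a barrier in electronic energy with zero-point energy above the reactant at its lowest located minimum at ωB97M-V/def2-TZVP//B3LYP-D3(BJ)/def2-SVP in the gas phase that comes to 22.8 kcal/mol. Enthalpy is the next kind along, with a barrier in enthalpy above the reactant at its lowest located minimum at ωB97M-V/def2-TZVP//B3LYP-D3(BJ)/def2-SVP in the gas phase that comes to 22.6 kcal/mol. Moving on to free energy brings a barrier in free energy (harmonic, 1 atm) above the reactant at its lowest located minimum at ωB97M-V/def2-TZVP//B3LYP-D3(BJ)/def2-SVP in the gas phase that comes to 23.5 kcal/mol. Going from electronic energy to free energy (harmonic, 1 atm) at B3LYP-D3(BJ)/def2-SVP in the gas phase moves the barrier, counted from the reactant at its lowest located minimum, by 0.7 kcal/mol, which counts as about the same.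

Note for later: the treatment of low modes after Grimme gives each vibration an entropy between that of a harmonic oscillator and that of a free rotor, the closer to the rotor the softer the vibration, while zero-point energy and enthalpy stay harmonic. With that treatment the saddle point shows a barrier in free energy (low modes after Grimme, 1 atm) above the reactant at its lowest located minimum at ωB97M-V/def2-TZVP//B3LYP-D3(BJ)/def2-SVP in the gas phase that comes to 23.1 kcal/mol. Going from electronic energy to free energy (low modes after Grimme, 1 atm) at B3LYP-D3(BJ)/def2-SVP in the gas phase lowers the barrier, counted from the reactant at its lowest located minimum, by 1.1 kcal/mol.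

The standard state is the last thing to change. The harmonic treatment at the other standard state gives a barrier in free energy (harmonic, 1 M) above the reactant at its lowest located minimum at ωB97M-V/def2-TZVP//B3LYP-D3(BJ)/def2-SVP in the gas phase that comes to 23.5 kcal/mol. The low-mode treatment there gives a barrier in free energy (low modes after Grimme, 1 M) above the reactant at its lowest located minimum at ωB97M-V/def2-TZVP//B3LYP-D3(BJ)/def2-SVP in the gas phase that comes to 23.1 kcal/mol.

Now for where the step leads. The path has a reaction energy in electronic energy between the minima at the two ends of the path at B3LYP-D3(BJ)/def2-SVP in the gas phase that comes to -38.7 kcal/mol. The step ends with a reaction energy in electronic energy between the minima at the two ends of the path at ωB97M-V/def2-TZVP//B3LYP-D3(BJ)/def2-SVP in the gas phase that comes to -39.4 kcal/mol.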